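The imidazole ring of `Cn1cc[n:7]c1` carries a methyl group on one nitrogen, and N7, the other ring nitrogen, bears no substituent. In `CO[CH2:4][Br:3]` the methylene carbon C4 stands between a methoxy oxygen and Br3. The step as drawn is `Cn1cc[n:7]c1.CO[CH2:4][Br:3]>>CO[CH2:4][n+:7]1ccn(C)c1.[Br-:3]`. As drawn, from left to right, this step is a Menshutkin-type alkylation of an azine or azole at nitrogen by an alkyl halide. The new bond N7-C4 forms and C4-Br3 breaks, so two neutral molecules become a cation, with the positive charge drawn on N7, and a bromide anion.

How high should the barrier be? The forecaster reasoned that the oxygen on C4 would feed lone-pair density into the positive charge developing at that carbon. It judged the substituent on C4 to be small. Bromide should be a good leaving group. The forecaster thought that the methyl group on the far nitrogen would help make N7 a strong nucleophile. All of this should make the barrier low.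

The overall change invites a separate estimate. The forecaster thought that a polar medium would stabilise both ions. It reasoned that this effect would be strongest for the small bromide. The forecaster argued that the new carbon-nitrogen bond would be strong and the lost carbon-bromine bond weak. The forecaster expected the ions to remain a screened pair, and it expected the alkoxy group to help the product cation only weakly. The reaction should therefore run downhill, but only moderately.

The setting, unless another is named: electronic energy, ωB97M-V/def2-TZVP//B3LYP-D3(BJ)/ma-def2-SVP (with p functions on hydrogen), a conductor-like polarizable continuum model of acetonitrile, with a barrier measured from the separated molecules; the geometries were optimised in that medium too. For the climb from the two free reactants, the calculation gives a barrier of 5.6 kcal/mol in electronic energy above the separated molecules at ωB97M-V/def2-TZVP//B3LYP-D3(BJ)/ma-def2-SVP (with p functions on hydrogen) in a conductor-like polarizable continuum model of acetonitrile. The blind forecast of 12.0 kcal/mol for the barrier in electronic energy above the separated molecules at ωB97M-V/def2-TZVP//B3LYP-D3(BJ)/ma-def2-SVP (with p functions on hydrogen) in a conductor-like polarizable continuum model of acetonitrile was 6.4 kcal/mol too high.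

The same saddle point can be counted from a second starting point. The path has a minimum at its reactant end, where the two partners lie together as a complex. From that minimum the climb comes out as a barrier of 7.7 kcal/mol in electronic energy above the complex of the two partners at ωB97M-V/def2-TZVP//B3LYP-D3(BJ)/ma-def2-SVP (with p functions on hydrogen) in a conductor-like polarizable continuum model of acetonitrile. The distance between the two zeros can be read at the level of the geometries. Counted from the complex of the two partners the barrier in electronic energy at B3LYP-D3(BJ)/ma-def2-SVP (with p functions on hydrogen) in a conductor-like polarizable continuum model of acetonitrile is 2.3 kcal/mol higher than counted from the separated molecules. One caution: in a basis of this size each partner borrows the other's basis functions once the two are close, which lowers the complex and the transition state by a few kcal/mol against the separated molecules (basis-set superposition).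

The next thing to vary is the level of theory applied to one set of structures. Side by side, keeping the structures of the saddle point and of the minima on both sides as B3LYP-D3(BJ)/ma-def2-SVP (with p functions on hydrogen) gave them, the barrier in electronic energy above the separated molecules in a conductor-like polarizable continuum model of acetonitrile is 2.6 kcal/mol at B3LYP-D3(BJ)/ma-def2-SVP (with p functions on hydrogen), 5.9 kcal/mol at PBE0-D3(BJ)/def2-TZVP, 5.8 kcal/mol at ωB97X-D/def2-TZVP and 5.6 kcal/mol at ωB97M-V/def2-TZVP.

What remains is where the step leads. The step ends with a reaction energy that comes to -24.0 kcal/mol in electronic energy between the minima at the two ends of the path at ωB97M-V/def2-TZVP//B3LYP-D3(BJ)/ma-def2-SVP (with p functions on hydrogen) in a conductor-like polarizable continuum model of acetonitrile. The same path shows a reaction energy that comes to -26.9 kcal/mol in electronic energy between the minima at the two ends of the path at B3LYP-D3(BJ)/ma-def2-SVP (with p functions on hydrogen) in a conductor-like polarizable continuum model of acetonitrile. The step also has a reaction energy that comes to -21.4 kcal/mol in electronic energy between the separate, relaxed molecules of the two sides at ωB97M-V/def2-TZVP//B3LYP-D3(BJ)/ma-def2-SVP (with p functions on hydrogen) in a conductor-like polarizable continuum model of acetonitrile. The blind forecast of -10.0 kcal/mol for the reaction energy in electronic energy between the separate, relaxed molecules of the two sides at ωB97M-V/def2-TZVP//B3LYP-D3(BJ)/ma-def2-SVP (with p functions on hydrogen) in a conductor-like polarizable continuum model of acetonitrile was 11.4 kcal/mol too high.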